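`[BH3-:4][NH3+:9].C1COC([C:1](C2CC2)=[O:2])O1>>[BH2:4][NH2:9].C1COC([C@@H:1](C2CC2)[OH:2])O1`

`[BH3-:4][NH3+:9].C1CC([C:1](C2CC2)=[O:2])C1>>[BH2:4][NH2:9].C1CC([C@@H:1](C2CC2)[OH:2])C1`

The pair shown is made of two reactions of a single class: from left to right as drawn, a transfer of two hydrogens from an amine borane to a carbonyl group each time.

The 1,3-dioxolan-2-yl member and the cyclobutyl member start from the same amine borane, with H4 on boron B4 and H9 on nitrogen N9, and in each the carbonyl carbon C1 carries a three-membered carbon ring. The left-hand side of each holds that amine borane, drawn with a negative charge on B4 and a positive one on N9, and a carbonyl compound with a double bond between C1 and O2. The right-hand side of each holds a neutral boron-nitrogen compound, with two hydrogens on each of B4 and N9, and an alcohol. In both members H4-C1 forms and H9-O2 forms, B4-H4 breaks and H9-N9 breaks, and C1-O2 drops to a single bond. The changed group is the second substituent on C1. In the 1,3-dioxolan-2-yl member it is a five-membered ring of three carbons and two oxygens, joined to C1 through the carbon between those oxygens. In the cyclobutyl member it is a four-membered carbon ring, joined to C1 through one ring carbon. On both sides this group sits directly on C1, an atom whose bonds change, and next to it on the right-hand side stand H4 and O2. On each side B4 and N9 belong to the other molecule.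

The same structures, those optimised in the gas phase, are used in both media; lower means further towards the negative; at 1.0 kcal/mol or less apart, two reaction energies are too close to call; for both members the reaction energy is taken between the separate, relaxed molecules of the two sides, right-hand side less left-hand side; the level B3LYP-D3(BJ)/def2-SVP and electronic energy are common to the four reaction energies.

In the gas phase the 1,3-dioxolan-2-yl member shows a reaction energy of -21.4 kcal/mol, the cyclobutyl member one of -14.6 kcal/mol; the 1,3-dioxolan-2-yl member's reaction energy is the lower of the two, by 6.8 kcal/mol.

The 1,3-dioxolan-2-yl member's reaction energy in a conductor-like polarizable continuum model of toluene amounts to -14.6 kcal/mol, the cyclobutyl member's to -8.4 kcal/mol; the two differ by 6.2 kcal/mol, with the 1,3-dioxolan-2-yl member the lower.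

Run the cyclobutyl member's reaction forwards and the 1,3-dioxolan-2-yl member's backwards, on paper: the energy of that exchange is the cyclobutyl member's reaction energy less the 1,3-dioxolan-2-yl member's.

Between the gas phase and the conductor-like model of toluene the shifts in reaction energy are +6.8 kcal/mol for the 1,3-dioxolan-2-yl member, +6.2 kcal/mol for the cyclobutyl member; the difference was +6.8 kcal/mol and becomes +6.2 kcal/mol: a change of 0.6 kcal/mol.

In this class, where 271 pairs of 249 reactions are counted, the median sizes are 5.8 kcal/mol for the shift of a reaction energy and 0.4 kcal/mol for the change of a difference; in eight pairs out of ten the change stays at 0.7 kcal/mol or less; 198 pairs can be ranked in the gas phase, and in the conductor-like model of toluene the ranking is unchanged in 190, reversed in none and lost, as too close, in 8; this pair was itself counted.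

For one more pair from the class, the difference in the gas phase serves as the estimate in the conductor-like model of toluene, to within 0.7 kcal/mol eight times out of ten; the lower member stays the lower in 190 of 198 pairs that can be ranked; for a single reaction energy the median shift is 5.8 kcal/mol, two times the difference's 0.4 kcal/mol or more; the accuracy of the continuum model is not what these counts test.

The rule, applied to this pair, misses by 0.6 kcal/mol, within the 0.7 kcal/mol allowed; and the 1,3-dioxolan-2-yl member keeps the lower reaction energy from the gas phase to the conductor-like model of toluene.

How often such an estimate holds was counted on some computed cases of the class; for further cases it may hold less often.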